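Reading the drawn structures: in `[CH2:6]=[N+:4]=[N-:3]` the methylene carbon C6 sits at one end, the formally negative N3 at the other, and the formally positive N4 between them. In `O=[N+]([O-])/[CH:8]=[CH:9]/C1CC1` the nitro group sits on C8 and the cyclopropyl ring on C9. The product `O=[N+]([O-])[C@@H:8]1[N:3]=[N:4][CH2:6][C@H:9]1C1CC1` holds these atoms in a new ring. C6-C9 forms and N3-C8 forms in the same step, and the reacting atoms make a ring of five at the transition state.

The forecaster reasoned that C6 would act as the nucleophilic end of the diazo partner. It reasoned that the nitro group would leave C9 as the electrophilic carbon. The cyclopropyl group was expected to push the barrier up slightly, but the forecaster thought that a well-matched pair should still cross easily. For the reaction energy the forecaster argued that the trade of two pi bonds for two sigma bonds should release a lot of energy, and it reasoned that the lost conjugation with the nitro group would take away only some of that.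

Convention for my notes: barriers are counted from the separated molecules; unless something else is named they are given in electronic energy, in the gas phase, at ωB97M-V/def2-TZVP//B3LYP-D3(BJ)/def2-SVP. The saddle point comes with an 11.0 kcal/mol barrier in electronic energy above the separated molecules at ωB97M-V/def2-TZVP//B3LYP-D3(BJ)/def2-SVP in the gas phase. On this number, the blind forecast of 10.0 kcal/mol for the barrier in electronic energy above the separated molecules at ωB97M-V/def2-TZVP//B3LYP-D3(BJ)/def2-SVP in the gas phase lies 1.0 kcal/mol under the calculated value and counts as a hit. The product side shows a reaction energy in electronic energy between the separate, relaxed molecules of the two sides at ωB97M-V/def2-TZVP//B3LYP-D3(BJ)/def2-SVP in the gas phase that comes to -34.7 kcal/mol. The blind forecast of -38.0 kcal/mol for the reaction energy in electronic energy between the separate, relaxed molecules of the two sides at ωB97M-V/def2-TZVP//B3LYP-D3(BJ)/def2-SVP in the gas phase lies 3.3 kcal/mol under the calculated value.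

Now the kind of energy. Zero-point energy is the vibrational energy that a molecule keeps even in its lowest vibrational state. Step one: going from electronic energy to electronic energy with zero-point energy at B3LYP-D3(BJ)/def2-SVP in the gas phase raises the barrier, counted from the separated molecules, by 1.9 kcal/mol. For the enthalpy, going from electronic energy to enthalpy at B3LYP-D3(BJ)/def2-SVP in the gas phase moves the barrier, counted from the separated molecules, by 1.0 kcal/mol, which counts as about the same. With the free energy the same saddle point has a 24.6 kcal/mol barrier in free energy (harmonic, 1 atm) above the separated molecules at ωB97M-V/def2-TZVP//B3LYP-D3(BJ)/def2-SVP in the gas phase. Treating the low modes differently, I get a 24.9 kcal/mol barrier in free energy (low modes after Grimme, 1 atm) above the separated molecules at ωB97M-V/def2-TZVP//B3LYP-D3(BJ)/def2-SVP in the gas phase. Changing the standard state as well leaves a 23.0 kcal/mol barrier in free energy (low modes after Grimme, 1 M) above the separated molecules at ωB97M-V/def2-TZVP//B3LYP-D3(BJ)/def2-SVP in the gas phase.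

Last, the starting point of the count. From the other zero the calculation has a 15.1 kcal/mol barrier in electronic energy above the complex of the two partners at ωB97M-V/def2-TZVP//B3LYP-D3(BJ)/def2-SVP in the gas phase. At the level of the geometry, counted from the complex of the two partners the barrier in electronic energy at B3LYP-D3(BJ)/def2-SVP in the gas phase is 5.7 kcal/mol higher than counted from the separated molecules. One caution: in a basis of this size each partner borrows the other's basis functions once the two are close, which lowers the complex and the transition state by a few kcal/mol against the separated molecules (basis-set superposition).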